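Question: how does the oxygen transfer from `CC(=O)OO` to the vinyl group of `C=CC(=O)c1ccco1` run along its path, where does the transition state lie, and which bonds change when?

Answer. At the reactant end nothing has changed yet, and the structures say what has to happen. In `O=C(c1ccco1)[CH:9]=[CH2:8]` the carbon atoms C8 and C9 are joined by a double bond; C9 carries the ketone group that links it to the furan ring, and C8 is the methylene end. In `C[C:3](=[O:2])[O:6][OH:1]` the oxygen O1 is bonded to the hydrogen H1 and to the oxygen O6, and O6 is bonded to the carbon C3, which also carries the carbonyl oxygen O2. The products are the epoxide `O=C(c1ccco1)[C@H:9]1[CH2:8][O:1]1` and the acid `C[C:3]([OH:2])=[O:6]`. O1 ends up in a three-membered ring. The two bonds C8-O1 and C9-O1 form. The bond O1-O6 breaks. H1 changes its place: O1-H1 breaks and H1-O2 forms. C8-C9 drops to a single bond. In the acid the two oxygen atoms on C3 exchange their roles, so that C3-O2 drops to a single bond and O6-C3 rises to a double bond.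

Three things are open. Where on the path does the transition state lie? Do the two ring bonds close as a pair or one by one? When does the hydrogen move?

Two conventions come in here: bond orders are Wiberg bond orders in the IAO basis and charges are IAO charges; and barriers are counted from the complex of the two partners; unless something else is named they are given in electronic energy, in the gas phase, at B3LYP-D3(BJ)/def2-SVP.

As to the place of the saddle point, in which the ketone carbonyl group is s-cis to the reacting double bond, the transition state comes at 34% of the stretch of the path in which the bonds change. The climb to it is a barrier in electronic energy above the complex of the two partners at B3LYP-D3(BJ)/def2-SVP in the gas phase that comes to 22.8 kcal/mol. On the same geometries the second method gives a barrier in electronic energy above the complex of the two partners at ωB97M-V/def2-TZVP//B3LYP-D3(BJ)/def2-SVP in the gas phase that comes to 33.0 kcal/mol.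

Beyond the saddle point the things to look at are the two distances from O1 to the carbon atoms, the peroxide bond and the position of H1: at 50% of the stretch of the path in which the bonds change the electronic energy at B3LYP-D3(BJ)/def2-SVP in the gas phase is 18.2 kcal/mol above the complex of the two partners, with C8-O1 at 1.64 Å (bond order 0.71), C9-O1 at 2.08 Å (0.38), H1-O2 at 1.57 Å (0.20), O1-H1 at 1.05 Å (0.65), O1-O6 at 1.98 Å (0.31).

For the two ring bonds, along the path C9-O1 lags behind C8-O1. For the methylene end and the peroxide bond, along the path C8-O1 and O1-O6 change together. For the hydrogen, along the path O1-O6 changes before H1-O2, and along the path H1-O2 and O1-H1 change together.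

What remains to be looked at is the product end, with the ring bond at C9 and the new place of H1: at 97% of the stretch of the path in which the bonds change the electronic energy at B3LYP-D3(BJ)/def2-SVP in the gas phase is 29.9 kcal/mol below the complex of the two partners, with C8-O1 at 1.40 Å (bond order 0.96), C9-O1 at 1.61 Å (0.83), H1-O2 at 0.99 Å (0.73), O1-H1 at 1.67 Å (0.12), O1-O6 at 2.37 Å (0.02).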